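Exam question: for `n1(C[C@@H](O)CO)c2c([n:9]cnc2O)nc1.N(C)C(=O)[CH2:2][Cl:5]>>n1c2[n+:9]([CH2:2]C(=O)NC)cnc(O)c2n(c1)C[C@@H](O)CO.[Cl-:5]`, which bonds change, what does the transition state look like, and how high is the barrier?

N9-C2 forms and C2-Cl5 breaks, and these are the two bonds that change. The step is a displacement of halide from an alkyl halide by the ring nitrogen of a pyridine-type ring.

The substrate is a fused bicycle of a six-membered and a five-membered ring. N9 stands in the six-membered ring, between a fusion carbon and a ring carbon that bears one hydrogen, and in the reactant it carries neither a hydrogen nor a formal charge. The same ring bears a hydroxyl group, and the dihydroxypropyl chain sits on a nitrogen of the five-membered ring. C2 is a methylene carbon whose two neighbours besides its hydrogens are Cl5 and the carbonyl carbon of the methylamide group. Both partners are drawn neutral. In the product N9 carries a formal positive charge, and Cl5 stands apart as chloride.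

How long are the two bonds at the transition state? Two reference values help in reading the answer: C2-Cl5 at 1.78 Å at the path's start and N9-C2 at 1.47 Å in the path's last minimum. The optimised saddle point has N9-C2 measuring 1.90 Å and C2-Cl5 at 2.41 Å at the saddle point.

Next come the bond orders: GFN2-xTB provided both the charges and the Wiberg bond orders. The transition state holds a bond order of 0.44 for N9-C2 at the transition state and a bond order of 0.42 for C2-Cl5.

Which partner gives electrons to the other? The substrate has given up charge at the saddle point, and the chloroacetamide has taken up charge at the saddle point.

What is the barrier? A neural network potential named OrbMol v2 supplied the structures and energies. Here, values are gas-phase electronic energy, measured from the partners' complex, unless noted. For this step the calculation yields a barrier that comes to 39.7 kcal/mol. The path was followed from a single starting conformer. The potential mimics ωB97M-V in def2-TZVPD.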